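`[N-:9]=[N+:7]=[O:2].CO/[CH:6]=[CH:5]/C`

Five atoms form the ring in which the bonds change: O2, N7, N9, C6 and C5. Trust nothing about them yet, and begin with what is drawn: `[N-:9]=[N+:7]=[O:2].CO/[CH:6]=[CH:5]/C>>CO[C@H:6]1[N:9]=[N:7][O:2][C@@H:5]1C`

As drawn, from left to right, this step is a 1,3-dipolar cycloaddition of nitrous oxide to an alkene.

Read the left side with care. In the three-atom chain, O2 stands at one end, N9 at the other and N7 in the middle. As drawn, N9 bears the formal negative charge and N7 the formal positive one; the ring on the right bears neither. In the alkene, C5 and C6 are joined by a double bond; C6 carries the methoxy group and C5 the methyl group. On the right, O2 is bonded to C5 and N9 to C6, so two bonds form: O2-C5 and N9-C6. O2-N7 drops to a single bond, and C5-C6 drops to a single bond. Between N9 and N7 the drawing has a double line on both sides.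

A drawing shows only the two ends of a path, though. What it leaves open is where the transition state lies and how high the barrier stands. Any energy needs one convention: here the level is B3LYP-D3(BJ)/def2-SVP in the gas phase, energies are told in electronic energy and a barrier is measured from the complex of the two partners, save where something else is named. For the bonds, the bond orders are of Wiberg's kind, in the IAO basis.

What separates O2 from C5, and N9 from C6, near the start of the stretch in which the bonds change? Once 2% of the stretch of the path in which the bonds change lies behind, the electronic energy at B3LYP-D3(BJ)/def2-SVP in the gas phase has come to 14.9 kcal/mol above the complex of the two partners; O2-C5 measures 2.45 Å (bond order 0.05), N9-C6 measures 2.47 Å (0.06).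

Where does the transition state for these five atoms lie? The transition state comes at 44% of the stretch of the path in which the bonds change. And what does that place amount to? Judged by how far the bond changes have come, the transition state is early. What do O2-C5 and N9-C6 measure at that point? Once 44% of the stretch of the path in which the bonds change lies behind, the electronic energy at B3LYP-D3(BJ)/def2-SVP in the gas phase has come to 28.1 kcal/mol above the complex of the two partners; O2-C5 measures 2.06 Å (bond order 0.34), N9-C6 measures 2.06 Å (0.40).

How high is the barrier to joining O2 to C5 and N9 to C6? The calculation gives a barrier of 28.1 kcal/mol at B3LYP-D3(BJ)/def2-SVP in the gas phase, in electronic energy, above the complex of the two partners, and recomputing gives a barrier of 32.4 kcal/mol at ωB97M-V/def2-TZVP//B3LYP-D3(BJ)/def2-SVP in the gas phase, in electronic energy, above the complex of the two partners. The path runs in one stage.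

Now O2-C5 and N9-C6 once more: what do they measure close to the end of the stretch? Once 99% of the stretch of the path in which the bonds change lies behind, the electronic energy at B3LYP-D3(BJ)/def2-SVP in the gas phase has come to 0.9 kcal/mol below the complex of the two partners; O2-C5 measures 1.53 Å (bond order 0.86), N9-C6 measures 1.56 Å (0.89).

Yet from the point at 99% of that stretch the energy has 3.5 kcal/mol yet to fall to the minimum at the product end of the path. In the calculation, the step has a reaction energy of -4.4 kcal/mol at B3LYP-D3(BJ)/def2-SVP in the gas phase, in electronic energy, between the minima at the two ends of the path.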